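`C[Se@:2](=[O:4])[C:5](C)(Cc1c(F)c(F)c(F)c(F)c1F)[CH3:9]`

Which bonds have to be made and broken among H9, O4, C9, C5 and Se2 in `C[Se@:2](=[O:4])[C:5](C)(Cc1c(F)c(F)c(F)c(F)c1F)[CH3:9]>>C[Se:2][OH:4].C[C:5](Cc1c(F)c(F)c(F)c(F)c1F)=[CH2:9]`? The step drawn here, read from left to right, is a selenoxide syn elimination.

H9-O4 forms, while H9-C9 and C5-Se2 break. H9 passes from C9 to O4 in the same step.

What does the reactant hold at these atoms? `C[Se@:2](=[O:4])[C:5](C)([CH3:9])Cc1c(F)c(F)c(F)c(F)c1F` is a single molecule in which Se2 is drawn as a stereocentre, bearing a methyl group, the doubly bonded O4 and C5. C5 bears, besides Se2, a methyl group, the methyl carbon C9 and a methylene group that links it to a pentafluorophenyl group. C9 carries three hydrogens, H9 among them. The pentafluorophenyl group has fluorine on five of its ring carbons, and its remaining ring carbon holds that methylene group.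

How are the reacting atoms linked as drawn? They form a chain that runs O4, Se2, C5, C9, H9, and the bond that forms joins the two ends of that chain.

What comes out? Two molecules. In `C[Se:2][OH:4]`, Se2 keeps its methyl group, and O4 is bound to Se2 by a single bond and carries the former H9. `[CH2:9]=[C:5](C)Cc1c(F)c(F)c(F)c(F)c1F` is an alkene: C9-C5 rises to a double bond, with C9 as a methylene end.

The barriers told here are electronic energies, all at B3LYP-D3(BJ)/def2-SVP; as its zero a barrier has the reactant at its lowest located minimum; the structures are the gas-phase ones throughout, and a solvent model is laid on them in single-point calculations. From a conductor-like polarizable continuum model of acetonitrile to the SMD (solvation model based on density) continuum model of acetonitrile this step's barrier goes from 20.3 kcal/mol to 19.9 kcal/mol; the shift with the change of model is -0.4 kcal/mol. Looking at all 148 counted steps of this class, eight of ten shifts lie from -0.7 kcal/mol to -0.1 kcal/mol, around a median of -0.4 kcal/mol; this step belongs to those counted and lies within that span. If a further step of this class is in question, take 0.4 kcal/mol off the value in the conductor-like model of acetonitrile, and the result estimates that step's barrier in the SMD model of acetonitrile; that estimate has a margin of 0.3 kcal/mol, the farthest that the span runs from its median; what the margin covers is the shift's spread among the counted steps, not a model's error; more than half of the median shift is margin here (0.3 kcal/mol of 0.4 kcal/mol): the direction carries to a further step, the size much less so. For the step at hand, 20.3 kcal/mol less 0.4 kcal/mol gives 19.9 kcal/mol, the very value computed in the SMD model of acetonitrile, to the tenth; had nothing been taken off, 0.4 kcal/mol would lie between the two. On the same geometries the more reliable ωB97M-V/def2-TZVP puts this step's gas-phase barrier 7.2 kcal/mol higher than B3LYP-D3(BJ)/def2-SVP does.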